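Bonds to sort out in `C/[N+:4]([CH2-:3])=[CH:9]\C#N.FC(F)(F)[CH:7]=[CH2:6]>>C[N:4]1[CH2:3][CH2:6][C@H:7](C(F)(F)F)[C@@H:9]1C#N`: C9-C7 and C3-C6 are the two new ones, and nothing is drawn as broken outright.

As drawn, from left to right, this step is a 1,3-dipolar cycloaddition of an azomethine ylide to an alkene.

Left side, molecule by molecule. The ylide is a chain of three heavy atoms with N4 in the middle and C3 and C9 at its ends. N4 carries a methyl group and the formal positive charge, and it is double-bonded to C9 as drawn. C9 has one hydrogen and the cyano group. C3 is a methylene end with the formal negative charge. The partner is an alkene with its double bond between C7 and C6: C6 is the methylene end, and C7 has one hydrogen and the trifluoromethyl group.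

Right side: the product is a neutral pyrrolidine, a saturated five-membered ring with one nitrogen. Its ring runs N4, C3, C6, C7, C9 and closes back on N4. C7-C6 drops to a single bond. The carbon-nitrogen double bond of the ylide is gone too, and N4 has three single bonds and no formal charge. C3 and C6 are ring methylene carbons. C7 and C9 are adjacent stereocentres, each with its configuration as drawn, one bearing the trifluoromethyl group and the other the cyano group.

The energies are electronic, in the gas phase; reaction energies are differences between the separate, relaxed molecules of the two sides; the geometries come from B3LYP-D3(BJ)/def2-SVP and stay the same at both levels. At B3LYP/def2-SVP this step's reaction energy is -50.2 kcal/mol; at B3LYP-D3(BJ)/def2-SVP it is -57.3 kcal/mol, a shift of -7.1 kcal/mol. For this class (449 counted steps), the median shift is -8.0 kcal/mol, with eight of ten between -9.3 kcal/mol and -6.5 kcal/mol; this step, one of those counted, lies inside that span. As to a further step of the class, the reaction energy at B3LYP-D3(BJ)/def2-SVP is estimated as the one at B3LYP/def2-SVP less 8.0 kcal/mol; 1.5 kcal/mol is the margin, that span's farthest reach from its median; it is the shift's spread that the margin measures: how near either level comes to the true value is another matter. For this step the rule yields -50.2 kcal/mol less 8.0 kcal/mol, that is -58.2 kcal/mol; at B3LYP-D3(BJ)/def2-SVP the calculation gives -57.3 kcal/mol; the two values lie 0.9 kcal/mol apart, inside the margin.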